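`C[Si](C)(C)[C@:3]1(C)[CH2:4][N:2]1[N:7]=O`

Two bonds have to break, C3-N2 and C4-N2, and the drawing shows where they sit: `C[Si](C)(C)[C@:3]1(C)[CH2:4][N:2]1[N:7]=O>>C[Si](C)(C)[C:3](C)=[CH2:4].O=[N+:7]=[N-:2]`. The step drawn here, read from left to right, is a cheletropic loss of nitrous oxide from an N-nitrosoaziridine. The reactant holds a three-membered ring of one nitrogen and two carbons. The ring nitrogen is N2, and it carries the nitroso group, with N7 bonded to N2 and the oxygen on N7. C3 bears a methyl group and a trimethylsilyl group. C4 is a methylene. So the two ring carbons attached to N2 are unlike: one carries two groups, the other two hydrogens.

On the right of the arrow, N2 has left with N7 and the oxygen as nitrous oxide. C3-C4 rises to a double bond in the alkene, and N2-N7 rises to a double bond in the nitrous oxide. C3 and C4 are already joined in the ring, so the alkene needs no new link between separate atoms. N2 and N7 are already joined as well. The methyl and trimethylsilyl groups stay on C3. For a chemist holding a bottle of this compound, the ring and the nitroso group are the parts to watch, and the silyl group is a passenger in the drawing.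

Two ground rules for the numbers that follow: energies are given in electronic energy at B3LYP-D3(BJ)/def2-SVP in the gas phase, unless something else is named, and a barrier is counted from the minimum at the reactant end of the path. And by bond order is meant the Wiberg bond order in the IAO basis, by charge the IAO charge.

Take N2 and its two ring neighbours, C3 and C4: 49% into the stretch of the path in which the bonds change, the electronic energy at B3LYP-D3(BJ)/def2-SVP in the gas phase stands at 19.2 kcal/mol above the minimum at the reactant end of the path; C3-N2 is 1.90 Å long (bond order 0.55), C4-N2 is 1.52 Å long (0.86).

Where on the way does the transition state lie? The transition state comes at 59% of the stretch of the path in which the bonds change. How high is that transition state? The calculation assigns it a barrier in electronic energy above the minimum at the reactant end of the path at B3LYP-D3(BJ)/def2-SVP in the gas phase that comes to 20.4 kcal/mol. Beside it stands a barrier in electronic energy above the minimum at the reactant end of the path at ωB97M-V/def2-TZVP//B3LYP-D3(BJ)/def2-SVP in the gas phase that comes to 25.0 kcal/mol.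

How far have the two breaking bonds come at that point? The two breaking bonds have made 40% of their change in bond order at the transition state, on average: by that measure (under 40% early, over 60% late) it is central; where it lies on the way, in per cent of the stretch, is another measure. Do C3-N2 and C4-N2 change together, or one after the other? Along the path C4-N2 lags behind C3-N2. Which of the two has come further at the transition state? At the transition state, C4-N2 is less advanced than C3-N2. Bond by bond, C3-N2 is half changed at 54% of the stretch of the path in which the bonds change, and C4-N2 is half changed at 74% of that stretch. The path has a single stage.

Back to N2 and its ties to C3 and C4: 97% into the stretch of the path in which the bonds change, the electronic energy at B3LYP-D3(BJ)/def2-SVP in the gas phase stands at 3.5 kcal/mol below the minimum at the reactant end of the path; C3-N2 is 2.56 Å long (bond order 0.03), C4-N2 is 2.23 Å long (0.09). At 97% of that stretch the path is not yet at its end: the energy there lies 24.0 kcal/mol above the minimum at the product end of the path. The calculation gives a -27.5 kcal/mol reaction energy in electronic energy between the minima at the two ends of the path at B3LYP-D3(BJ)/def2-SVP in the gas phase.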